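The forecaster thought of an addition of the alcohol across a three-atom unit with separated formal charges. The drawn reaction is `C[OH:5].[H]/[N:3]=[O+:7]/[N-:1]O>>C[O:5][N:1](O)[O:7][NH2:3]`. As for the names, partner A is `[H]/[N:3]=[O+:7]/[N-:1]O`, which bears N1, N3 and O7, and partner B is `C[OH:5]`, which bears H5 and O5. In partner A the nitrogen N3 carries a hydrogen and is drawn doubly bonded to the positively charged O7, and O7 is joined to the negatively charged N1, which bears a hydroxyl group. Partner B is the alcohol, with a methyl group on O5 and the hydrogen H5 on the same oxygen. To reach the product `C[O:5][N:1](O)[O:7][NH2:3]`, the bond N1-O5 forms, the bond N3-H5 forms, and the bond O5-H5 breaks. In the product as drawn no atom has a formal charge.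

The forecaster reasoned that a species with separated charges should lie high in energy. It reasoned that cancelling those charges while two new bonds are made should release a great deal of energy. A step of that kind should, in the forecaster's view, have its transition state on the reactant side. The forecaster therefore expected the oxygen-hydrogen bond of the alcohol to be stretched only slightly at the saddle point, and it expected the contact between that hydrogen and the nitrogen to be still long. On the barrier the forecaster argued that handing over the hydrogen within a cyclic arrangement should keep the cost low. It thought that the barrier would still not vanish, since the alcohol was judged a weak nucleophile and the arrangement would need some organising.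

Now to the optimised saddle point, beginning with the hydrogen on its way from oxygen to nitrogen. At the start of the path the alcohol has O5-H5 at 0.98 Å at the reactant end of the path. At the top the structure shows O5-H5 at 1.29 Å at the transition state. On this bond, the forecast of 1.08 Å for O5-H5 is 0.21 Å shorter than the calculated value. The receiving side of the transfer has N3-H5 at 1.21 Å, and the finished amino group has N3-H5 at 1.02 Å at the product end of the path. The blind forecast of 1.45 Å for N3-H5 at the transition state is 0.24 Å longer than the calculated value. The heavy-atom contact is found as N1-O5 at 2.22 Å, against N1-O5 at 1.40 Å at the product end of the path.

How far has each bond come? A word on definitions is needed here: charges are IAO charges and bond orders are Wiberg bond orders in the IAO basis, at B3LYP-D3(BJ)/def2-SVP. For the hydrogen transfer, O5-H5 stands at 53% of its change in bond order at the transition state, and N3-H5 stands at 54% of its change in bond order. For the nitrogen-oxygen contact, N1-O5 stands at 29% of its change in bond order. Over the whole set, the three forming and breaking bonds have made 46% of their change in bond order on average. Regarding the place of the saddle point on the path, the blind forecast that the transition state would be early does not hold: the saddle point is central. The sequence is told by two findings: along the path N3-H5 and O5-H5 change together, and along the path N1-O5 lags behind N3-H5. In addition, the path runs in one stage.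

What remains is the height of the climb. The convention comes in at this point: barriers are counted from the separated molecules; unless something else is named they are given in electronic energy, in the gas phase, at ωB97M-V/def2-TZVP//B3LYP-D3(BJ)/def2-SVP. The geometry method itself yields a barrier in electronic energy above the separated molecules at B3LYP-D3(BJ)/def2-SVP in the gas phase that comes to 6.4 kcal/mol. A single point with a second functional returns a barrier in electronic energy above the separated molecules at M06-2X/def2-TZVP//B3LYP-D3(BJ)/def2-SVP in the gas phase that comes to 13.5 kcal/mol. The reference method arrives at a barrier in electronic energy above the separated molecules at ωB97M-V/def2-TZVP//B3LYP-D3(BJ)/def2-SVP in the gas phase that comes to 11.9 kcal/mol. Set against that figure, the blind forecast of 12.0 kcal/mol for the barrier in electronic energy above the separated molecules at ωB97M-V/def2-TZVP//B3LYP-D3(BJ)/def2-SVP in the gas phase lies 0.1 kcal/mol over the calculated value and counts as a hit.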